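`CO[c:9]1[cH:4][cH:3]oc(=O)[cH:6]1.CO[C:7]#[C:8]C>>CO[C:9]1=[CH:4][C@H:3]2OC(=O)[C@@H:6]1[C:7](OC)=[C:8]2C`

`O=c1o[cH:3][cH:4][c:9](C(F)(F)F)[cH:6]1.CO[C:7]#[C:8]C>>CO[C:7]1=[C:8](C)[C@@H:3]2OC(=O)[C@H:6]1[C:9](C(F)(F)F)=[CH:4]2`

As drawn, from left to right, either reaction is a Diels-Alder reaction of a 2-pyrone with an alkyne.

One change only: the methoxy member has a methoxy group on C9 of the pyrone, and the trifluoromethyl member has a trifluoromethyl group on that atom. The pyrone is a six-membered ring holding one ring oxygen and carrying an exocyclic carbonyl oxygen. Going round it: ring oxygen, C3, C4, C9, C6, carbonyl carbon. The diene part of the ring runs from C3 through C4 and C9 to C6. The partner is the same alkyne in both members, with a methoxy group on C7 and a methyl group on C8.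

Two bonds form in each reaction: C6-C7 and C3-C8. No bond breaks as drawn. In the same step, C9-C4 rises to a double bond, C6-C9 and C4-C3 each drop to a single bond, and C7-C8 goes from a triple bond to a double bond.

The changed group stands on C9, an atom that forms no new bond of its own. C9 is directly bonded to C6, which gains a bond, and to C4, which gains none.

Each product is a bridged bicyclic lactone with C3 and C6 as bridgeheads. Three two-atom bridges join them: C4 and C9, C7 and C8, and the ring oxygen with the carbonyl carbon. The varied group stays on C9, the methoxy group on C7 and the methyl group on C8.

Both media are asked on one set of geometries, optimised in the gas phase; the barriers are told in electronic energy, all of them at B3LYP-D3(BJ)/def2-SVP; for either member a barrier is the height above the separated molecules; no lower barrier is named where the two lie within 1.0 kcal/mol.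

The methoxy member's barrier stands at 22.2 kcal/mol and the trifluoromethyl member's at 17.9 kcal/mol in the gas phase: the two lie 4.3 kcal/mol apart, and the trifluoromethyl member has the lower barrier.

In a conductor-like polarizable continuum model of acetonitrile the barrier is 24.1 kcal/mol for the methoxy member and 18.6 kcal/mol for the trifluoromethyl member: the trifluoromethyl member has the lower one, by 5.5 kcal/mol.

Set against the gas phase, the conductor-like model of acetonitrile moves the methoxy member's barrier by +1.9 kcal/mol and the trifluoromethyl member's by +0.7 kcal/mol; the gap, the trifluoromethyl member's barrier less the methoxy member's, goes from -4.3 kcal/mol to -5.5 kcal/mol: a move of 1.2 kcal/mol.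

Across 533 counted pairs of 315 reactions in this class, 1.2 kcal/mol is the median size of a barrier's move and 0.5 kcal/mol that of a gap's; eight of ten gaps move by 0.9 kcal/mol or less; of the 344 pairs whose gap is called in the gas phase, the order is kept in the conductor-like model of acetonitrile by 308, turned round by none and too close to call for 36; the count holds this pair too.

Should a further pair of this class come up, the gap in the gas phase carries over to the conductor-like model of acetonitrile as it is, within 0.9 kcal/mol in eight cases of ten; the barriers themselves move at least twice as far: 1.2 kcal/mol in the median against 0.5 kcal/mol; the 0.9 kcal/mol comes from the spread of the gaps' moves and holds nothing of the error of the continuum model.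

The gap of this pair moves by 1.2 kcal/mol, which lies beyond the 0.9 kcal/mol of eight in ten; the trifluoromethyl member has the lower barrier in the gas phase and in the conductor-like model of acetonitrile alike: the order holds.

How often such an estimate holds was counted on some computed cases of the class; for further cases it may hold less often.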